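A: The step as drawn is `Clc1ccc([C:10]2=[CH:6][C:9](=[O:4])[C:3](=[O:1])[O:8]2)cc1>>Clc1ccc([C:10]([CH:6]=[C:9]=[O:4])=[O:8])cc1.[C-:3]#[O+:1]`. C3 carries the oxygen O1 and stands between the ring oxygen O8 and C9. C9 carries the oxygen O4 and is bonded to C6, the ring carbon with the hydrogen. The chlorophenyl group sits on C10, next to O8 and C6.

B: And the ring?

A: The reactant holds a five-membered ring.

B: Which bonds break?

A: O8-C3 and C3-C9 break, and C3 leaves with O1 as carbon monoxide. The step drawn here, read from left to right, is a loss of carbon monoxide from a furan-2,3-dione to an alpha-oxoketene.

B: What would one expect from these structures alone?

A: The forecaster reasoned that the bond between the two adjacent carbonyl carbons would be the weakest link in the ring. It expected C3-C9 to stretch first, with C3 still hanging on O8. The forecaster thought that O8-C3 would let go only once the leaving fragment had acquired carbon-monoxide character.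

B: And the shape and height of the path?

A: The forecaster pictured one transition state roughly midway along the path and no intermediate plateau. It reasoned that the barrier would be set by a carbon-oxygen bond and a carbon-carbon bond rupturing with limited compensation until the ketene and ketone were well formed.

B: Now the calculation. What are its terms?

A: Unless something else is named, an energy here is an electronic energy at B3LYP-D3(BJ)/def2-SVP in the gas phase, and a barrier is counted from the minimum at the reactant end of the path. By bond order is meant the Wiberg bond order in the IAO basis.

B: Where do O8-C3 and C3-C9 stand short of the transition state?

A: At 23% of the stretch of the path in which the bonds change the electronic energy at B3LYP-D3(BJ)/def2-SVP in the gas phase is 20.4 kcal/mol above the minimum at the reactant end of the path, with O8-C3 at 1.80 Å (bond order 0.53), C3-C9 at 1.76 Å (0.70).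

B: Where does the transition state lie?

A: The transition state lies at 49% of the stretch of the path in which the bonds change. The blind forecast that the transition state would be central does not hold: judged by how far the bond changes have come, the transition state is late.

B: How high is it?

A: The calculation gives a barrier in electronic energy above the minimum at the reactant end of the path at B3LYP-D3(BJ)/def2-SVP in the gas phase that comes to 28.2 kcal/mol. Beside it stands a barrier in electronic energy above the minimum at the reactant end of the path at ωB97M-V/def2-TZVP//B3LYP-D3(BJ)/def2-SVP in the gas phase that comes to 27.9 kcal/mol. The blind forecast of 32.0 kcal/mol for the barrier in electronic energy above the minimum at the reactant end of the path at B3LYP-D3(BJ)/def2-SVP in the gas phase lies 3.8 kcal/mol over the calculated value.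

B: Do O8-C3 and C3-C9 change together or one after the other?

A: The blind forecast that C3-C9 would change before O8-C3 along the path does not hold: along the path C3-C9 lags behind O8-C3. O8-C3 reaches half of its change at 26% of the stretch of the path in which the bonds change, and C3-C9 reaches half of its change at 43% of that stretch.

B: How many stages does the path have?

A: The blind forecast that the path would run in one stage holds: the path has a single stage.

B: Where do O8-C3 and C3-C9 stand at the far side of the stretch?

A: At 99% of the stretch of the path in which the bonds change the electronic energy at B3LYP-D3(BJ)/def2-SVP in the gas phase is 23.2 kcal/mol above the minimum at the reactant end of the path, with O8-C3 at 2.48 Å (bond order 0.07), C3-C9 at 2.71 Å (0.05). The point at 99% of that stretch is not the path's end: its energy stands 4.2 kcal/mol above the minimum at the product end of the path. The step comes with a reaction energy in electronic energy between the minima at the two ends of the path at B3LYP-D3(BJ)/def2-SVP in the gas phase that comes to 19.0 kcal/mol.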